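Which bonds change in the step `c1coc([C:6]2=[CH:7][C@@H:9]3O[C@H:2]2[CH:4]=[CH:3]3)n1>>o1[cH:2][cH:4][cH:3][cH:9]1.c1coc([C:6]#[CH:7])n1`, and what is each molecule on its two sides?

C2-C6 and C9-C7 have to break, and what has to be made lies between atoms already joined: C2-C4 rises to a double bond, C3-C9 rises to a double bond, C7-C6 rises to a triple bond, and C4-C3 drops to a single bond. As drawn, from left to right, this step is a retro-Diels-Alder loss of an alkyne from a 7-oxanorbornadiene to a furan.

The reactant is a bicycle of six carbons and one oxygen. C2 and C9 are its bridgeheads; each carries one hydrogen and is bonded to the bridging oxygen. One carbon bridge runs from C2 through C4 and C3 to C9, and another runs from C2 through C6 and C7 to C9. C4, C3 and C7 each carry one hydrogen. C6 carries the oxazole ring, attached through the ring carbon that lies between the ring oxygen and the ring nitrogen.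

The product side holds two separate molecules. One is the furan, a five-membered ring of the oxygen with C2, C4, C3 and C9, each of these carbons bearing one hydrogen. The other is the alkyne, with C7 as its terminal carbon bearing a hydrogen and C6 bearing the oxazole ring.

Reaction energies are differences between the separate, relaxed molecules of the two sides; both levels are run on one set of geometries, from B3LYP-D3(BJ)/def2-SVP; all energies are electronic energies in the gas phase. This step's reaction energy reads 15.9 kcal/mol at M06-2X/def2-TZVP and 20.2 kcal/mol at ωB97M-V/def2-TZVP: the reaction energy shifts by +4.3 kcal/mol. For this class (242 counted steps), the median shift is +4.5 kcal/mol and eight of ten fall between +3.7 kcal/mol and +5.5 kcal/mol; among those counted, this step lies inside that span. On a further step of the class, the estimate of the reaction energy at ωB97M-V/def2-TZVP is the value at M06-2X/def2-TZVP plus 4.5 kcal/mol; 1.0 kcal/mol is the margin (how far that span reaches from its median); what the margin covers is the shift's spread among the counted steps, not the error of either level. On this step: 15.9 kcal/mol plus 4.5 kcal/mol gives 20.4 kcal/mol; the calculation at ωB97M-V/def2-TZVP has 20.2 kcal/mol, a gap of 0.2 kcal/mol, inside the margin.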